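What has to be known before a barrier can be quoted? The structures, to begin with: `c12[n:4]cc(C(NC3CCCCC3)=O)c(O)c2cccc1C.[Br:1][CH2:9]C=C>>C1CCCCC1NC(c1c(c2cccc(c2[n+:4]([CH2:9]C=C)c1)C)O)=O.[Br-:1]`. The substrate has two fused six-membered rings. N4 sits in one of them, bonded to two ring carbons: one bears a hydrogen, and the other is a fusion carbon, whose neighbour outside the fusion carries the methyl group. The ring carbon beside the hydrogen-bearing one carries the amide group with its cyclohexyl ring on nitrogen, and the ring carbon beyond that carries the hydroxyl group. C9 is a methylene carbon, bonded to Br1 and to the vinyl group. N4-C9 forms and C9-Br1 breaks; the product has a formal positive charge on N4, and a bromide ion stands beside it. In kind, the step is a halide displacement at carbon by a pyridine-type ring nitrogen.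

How high is the saddle point of this step? In which kind of energy, and counted from what? For the answers, the zero is the separated molecules, with gas-phase electronic energy, if nothing else is said. A neural network potential named OrbMol v2 produced the structures and energies. This step has a barrier of 29.0 kcal/mol, in electronic energy, above the separated molecules. The path was followed from one initial conformer.

Does a bare electronic energy settle the matter? The next question concerns the vibrations. The treatment of low modes after Grimme places each vibration's entropy between that of a harmonic oscillator and that of a free rotor, the softer the vibration the closer to the rotor, and keeps zero-point energy and enthalpy harmonic. On that treatment the step has a barrier of 44.1 kcal/mol, in free energy (low modes treated after Grimme, at 298 K and 1 atm), above the separated molecules. On the scale of free energy, the barrier counted from the separated molecules is 15.1 kcal/mol above its value in electronic energy.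

One question remains: the two molecules can stand apart, or the two partners can be held in one minimum, so which zero is meant? The electronic barrier is 7.0 kcal/mol higher from the two partners' complex than from the separated molecules. The second zero gives a barrier of 36.0 kcal/mol, in electronic energy, above the partners' complex. The free-energy counterpart is a barrier of 37.3 kcal/mol, in free energy, above the partners' complex. The potential was trained to match ωB97M-V with def2-TZVPD.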